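Reading off `[C@H]12CCC[C@@H](C)N1CC[C@H](NC(c1cc(Cl)c(N)[c:8]c1OC[CH:2]=[CH2:4])=O)C2>>C1C[C@@H](C[C@H]2CCC[C@H](N21)C)NC(c1cc(c([c:8]2c1OC[C@H:2]2[CH2:4])N)Cl)=O`, C8 is the ring carbon that carries the unpaired electron, flanked by the amino-bearing ring carbon and the ether-bearing ring carbon. The chlorine sits on the ring carbon beyond the amino group, and the amide sits on the ring carbon beside the ether-bearing one. C2 is the internal alkene carbon of the allyl group, joined to the methylene next to the ether oxygen, and C4 is the terminal methylene end of that alkene. One bond forms, C2-C8, and C4-C2 drops to a single bond. In the product C4 is a methylene end carrying the unpaired electron.

In kind, the step is an attack of an aryl radical on an allyl group that closes a five-membered ring.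

The forecaster reasoned that an in-plane orbital with strong s character would make the radical at C8 very reactive. It expected a strongly exothermic trade of the pi bond for a new sigma bond and from that an early transition state with a small barrier. The forecaster thought the short tether would cost some energy in swinging the alkene over the ring. The forecaster judged that the amino group beside C8 would raise the barrier a little. The forecaster expected the forming C2-C8 bond to be long at the saddle point, drawn in a little by the tether.

Now the geometries. The reactant alkene in the calculation shows C4-C2 at 1.32 Å at the start of the path. The saddle point shows C2-C8 at 2.34 Å at the transition state and C4-C2 at 1.34 Å in the transition structure.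

The forecast of 2.30 Å for C2-C8 was 0.04 Å too short.

The optimised product has C2-C8 measuring 1.51 Å at the path's product end and C4-C2 at 1.48 Å at the path's end.

For the energies, the zero is the reactant-side minimum, in gas-phase electronic energy. Both geometries and energies were obtained with the neural network potential OrbMol v2.

How high is the step? The computation gives a barrier that comes to 1.9 kcal/mol. The path was traced from a single starting conformer.

The blind forecast of 5.0 kcal/mol for the barrier turned out 3.1 kcal/mol too high.

Where does the step end? The two sides are separated by a -36.3 kcal/mol reaction energy from the first minimum to the last. The potential approximates ωB97M-V in def2-TZVPD.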